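What sits on the reacting carbon in `CC(C)OC[C:1]1([F:3])[N:7]=[N:8]1>>CC(C)OC[C:1][F:3].[N:7]#[N:8]`? You find that C1 carries the fluorine F3 and a methylene carbon, and that methylene carbon is bonded to the oxygen of an isopropyl ether, so the ether oxygen stands two bonds from C1. As drawn, from left to right, this step is a loss of dinitrogen from a diazirine to a carbene. Now look at the ring: C1, N7 and N8 close a three-membered ring, with N7 and N8 joined by a double bond and carrying no other group. Which bonds break? Two of them, C1-N7 and C1-N8. N7-N8 rises to a triple bond, and the two nitrogens leave as `N#N`. What is new in `CC(C)OC[C:1][F:3]`? C1 is now the carbene carbon, and it bears F3 and the methylene carbon alone.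

Both barriers are electronic energies in the gas phase, counted from the reactant at its lowest located minimum, on geometries from B3LYP-D3(BJ)/def2-SVP. The barrier of this step: 36.7 kcal/mol at B3LYP/def2-SVP; 36.6 kcal/mol at B3LYP-D3(BJ)/def2-SVP; the move, -0.1 kcal/mol. The median move among 106 steps of its class computed alike is -0.3 kcal/mol; eight of ten are found in the span from -0.8 kcal/mol to +0.6 kcal/mol: this step lies inside that span. Little comes from the class's median move, -0.3 kcal/mol, so look to the allowance; what carries over to a next step computed alike is the barrier at B3LYP/def2-SVP plus the class's median, with an allowance of 0.9 kcal/mol, as an estimate of the barrier at B3LYP-D3(BJ)/def2-SVP: eight of ten or more of the counted steps lay inside. If nothing is added, this step's barrier at B3LYP/def2-SVP is 0.1 kcal/mol off the one at B3LYP-D3(BJ)/def2-SVP; the class's median added gives a sum of 36.4 kcal/mol, 0.2 kcal/mol away: within the allowance; here the barrier at B3LYP/def2-SVP taken as it is lies nearer than the sum. The 106 steps counted include this step.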